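We need the bonds on the board. Here they are, in the step as drawn: `C[C:2](C(F)(F)F)=[CH2:3].C1CC1[C:7](=[O:8])[O:1][OH:6]>>C[C@:2]1(C(F)(F)F)[CH2:3][O:6]1.C1CC1[C:7]([OH:8])=[O:1]`. C3-O6 forms, C2-O6 forms and H6-O8 forms, while O6-H6 breaks and O6-O1 breaks.

As drawn, from left to right, this step is an epoxidation of an alkene by a peracid (the Prilezhaev reaction).

Let us read the structures slowly. C2 carries a methyl group and the trifluoromethyl group, and C3 is a methylene end. O6 ends up bonded to both C2 and C3, closing a three-membered ring in the product. H6 moves from O6 to O8. On the drawing, C3-C2 drops to a single bond, C7-O8 drops to a single bond, and O1-C7 rises to a double bond. The three-membered carbon ring on C7 stays as drawn.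

The saddle point and the minima on both sides were optimised at B3LYP-D3(BJ)/def2-SVP in the gas phase. Every other level we take up today is a single point on those geometries. So we have two questions on the board. What does each change of level do to the barrier of this step? And what barrier does each level then give?

For everything that comes next, energies are given in electronic energy at B3LYP-D3(BJ)/def2-SVP in the gas phase, unless something else is named, and a barrier is counted from the separated molecules.

We begin with the level that keeps the basis set of the geometry's own level. In electronic energy in the gas phase, the change from B3LYP-D3(BJ)/def2-SVP to B3LYP/def2-SVP//B3LYP-D3(BJ)/def2-SVP raises the barrier, counted from the separated molecules, by 4.5 kcal/mol. Now we keep the functional and change the basis set. In electronic energy in the gas phase, the change from B3LYP-D3(BJ)/def2-SVP to B3LYP-D3(BJ)/6-31G(d)//B3LYP-D3(BJ)/def2-SVP lowers the barrier, counted from the separated molecules, by 1.2 kcal/mol. Then we change the functional and the basis set at once. In electronic energy in the gas phase, the change from B3LYP-D3(BJ)/def2-SVP to PBE0-D3(BJ)/def2-TZVP//B3LYP-D3(BJ)/def2-SVP raises the barrier, counted from the separated molecules, by 5.5 kcal/mol.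

Now the barriers themselves, in the same order, beginning from the level of the optimisation. For this saddle point we start with a barrier of 15.5 kcal/mol above the separated molecules, in electronic energy at B3LYP-D3(BJ)/def2-SVP in the gas phase. The first single point gives a barrier of 20.0 kcal/mol above the separated molecules, in electronic energy at B3LYP/def2-SVP//B3LYP-D3(BJ)/def2-SVP in the gas phase. With the basis set changed, we write down a barrier of 14.3 kcal/mol above the separated molecules, in electronic energy at B3LYP-D3(BJ)/6-31G(d)//B3LYP-D3(BJ)/def2-SVP in the gas phase. The last entry on our board is a barrier of 21.0 kcal/mol above the separated molecules, in electronic energy at PBE0-D3(BJ)/def2-TZVP//B3LYP-D3(BJ)/def2-SVP in the gas phase.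

There remains the other end of the step, the epoxide and the carboxylic acid against the two starting molecules. What does each level say there? We take the levels in the same order and start with a -47.9 kcal/mol reaction energy between the separate, relaxed molecules of the two sides, in electronic energy at B3LYP-D3(BJ)/def2-SVP in the gas phase. Beside it we write a -47.9 kcal/mol reaction energy between the separate, relaxed molecules of the two sides, in electronic energy at B3LYP/def2-SVP//B3LYP-D3(BJ)/def2-SVP in the gas phase. The next line holds a -46.0 kcal/mol reaction energy between the separate, relaxed molecules of the two sides, in electronic energy at B3LYP-D3(BJ)/6-31G(d)//B3LYP-D3(BJ)/def2-SVP in the gas phase. The board closes with a -50.2 kcal/mol reaction energy between the separate, relaxed molecules of the two sides, in electronic energy at PBE0-D3(BJ)/def2-TZVP//B3LYP-D3(BJ)/def2-SVP in the gas phase.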